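`Cl[C:7]#[N+:6][N-:3]c1ccccc1.Fc1ccccc1[C:9]#[CH:2]`

Bonds to make: C7-C9 and N3-C2, both new on the product side of `Cl[C:7]#[N+:6][N-:3]c1ccccc1.Fc1ccccc1[C:9]#[CH:2]>>Fc1ccccc1-[c:9]1[c:7](Cl)[n:6][n:3](-c2ccccc2)[cH:2]1`. The step drawn here, read from left to right, is a 1,3-dipolar cycloaddition of a nitrile imine to an alkyne. Bonds to break: none outright; every pair of atoms joined on the left is also joined on the right. What does go is the two triple bonds: C7-N6 in one molecule and C9-C2 in the other, each drawn triple on the left and as a ring bond on the right.

Left side, first molecule: the nitrile imine `Cl[C:7]#[N+:6][N-:3]c1ccccc1`, an open chain of C7, N6 and N3. Formal charges to note: plus on N6, minus on N3. C7 bears a chlorine and N3 bears a phenyl group. Second molecule: the alkyne `[CH:2]#[C:9]c1ccccc1F`. C2 is its end carbon and bears a hydrogen. C9 bears a benzene ring with a fluorine on the ring carbon next to the point of attachment.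

Right side: `Fc1ccccc1-[c:9]1[cH:2][n:3](-c2ccccc2)[n:6][c:7]1Cl`, one neutral molecule with no formal charges, a pyrazole. Its five ring atoms run N3, N6, C7, C9, C2 and back to N3. Orientation, worth writing down: the chlorine-bearing carbon C7 bonds to the aryl-bearing carbon C9, and the phenyl-bearing nitrogen N3 bonds to the hydrogen-bearing carbon C2. The chlorine and the fluoroaryl group end up on neighbouring ring carbons. N6 carries no substituent.

Both levels are run on one set of geometries, from B3LYP-D3(BJ)/def2-SVP; the comparison is of electronic energies in the gas phase; each reaction energy is taken between the separate, relaxed molecules of the two sides. This step's reaction energy is -112.5 kcal/mol at M06-2X/def2-TZVP and -116.7 kcal/mol at ωB97M-V/def2-TZVP, a shift of -4.2 kcal/mol. In this class, with 384 steps counted, shifts run from -5.1 kcal/mol to -3.1 kcal/mol in eight cases of ten, with a median of -4.0 kcal/mol; this step is among those counted and lies inside that span. Given a further step of the class, take 4.0 kcal/mol off its reaction energy at M06-2X/def2-TZVP to estimate the one at ωB97M-V/def2-TZVP, give or take 1.1 kcal/mol, as far as that span reaches from the median; what the margin covers is the shift's spread among the counted steps, not the error of either level. Worked on this step, -112.5 kcal/mol less 4.0 kcal/mol makes -116.5 kcal/mol; at ωB97M-V/def2-TZVP the calculation gives -116.7 kcal/mol, 0.2 kcal/mol away, inside the margin.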